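`C/[CH:1]=[CH:7]/[CH:2]=[CH2:9].C[C:5]#[C:6]C#N>>C[C@@H:1]1[CH:7]=[CH:2][CH2:9][C:6](C#N)=[C:5]1C`

`CO/[CH:1]=[CH:7]/[CH:2]=[CH2:9].C[C:5]#[C:6]C#N>>CO[C@H:1]1[CH:7]=[CH:2][CH2:9][C:6](C#N)=[C:5]1C`

As drawn, from left to right, either reaction is a Diels-Alder reaction with an alkyne as the dienophile.

What stays the same in both reactions is the dienophile and the pattern of bond change. The dienophile is an alkyne with the triple bond C6-C5; C5 bears a methyl group and C6 a cyano group. The diene is a chain of four carbons, with the double bonds C7-C1 and C9-C2 joined through the single bond C2-C7; C9 is an unsubstituted methylene end. In both reactions two bonds form, C9-C6 and C1-C5, and each joins an end of the diene to an alkyne carbon. No bond breaks outright. C7-C1 and C9-C2 each drop to a single bond, C2-C7 rises to a double bond, and C6-C5 drops to a double bond. The one group that is changed sits on C1, an atom that gains a bond: a methyl group in the methyl member, and a methoxy group, attached through its oxygen, in the methoxy member. Each product is a six-membered carbocycle, running C1, C7, C2, C9, C6, C5, with ring double bonds at C2-C7 and C6-C5. In it C9 is a ring methylene, and C1 is a saturated stereocentre that carries a hydrogen and the changed group.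

Both members' barriers are counted from the separated molecules; gaps of 1.0 kcal/mol or less are left uncalled; the kind of energy and the medium stay the same throughout: electronic energy, in the gas phase; both levels use one set of geometries, optimised at B3LYP-D3(BJ)/def2-SVP.

The methyl member comes to a barrier of 18.7 kcal/mol at B3LYP-D3(BJ)/def2-SVP, the methoxy member to one of 17.2 kcal/mol, a gap of 1.5 kcal/mol with the methoxy member as the lower.

For the methyl member the barrier at ωB97M-V/def2-TZVP is 23.6 kcal/mol, for the methoxy member it is 22.4 kcal/mol; between the two lies a gap of 1.2 kcal/mol, the methoxy member being the lower.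

Between B3LYP-D3(BJ)/def2-SVP and ωB97M-V/def2-TZVP the two barriers move by +4.9 kcal/mol (the methyl member) and +5.2 kcal/mol (the methoxy member); the gap between the two, counted as the methoxy member's barrier less the methyl member's, changes from -1.5 kcal/mol to -1.2 kcal/mol, by 0.3 kcal/mol.

For the 215 pairs counted in this class, which 239 reactions make up, 5.9 kcal/mol is the median size of a barrier's move and 0.5 kcal/mol that of a gap's; eight of ten gaps move by 1.0 kcal/mol or less; of the 138 pairs whose gap is called at B3LYP-D3(BJ)/def2-SVP, the order at ωB97M-V/def2-TZVP is the same in 113, the reverse in 1 and too close to call in 24; the class's count takes in this pair too.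

Where a further pair of the class comes in, the estimate of the gap at ωB97M-V/def2-TZVP is the gap at B3LYP-D3(BJ)/def2-SVP, to within 1.0 kcal/mol in eight cases of ten; a barrier by itself moves by 5.9 kcal/mol in the median, at least twice as far as a gap (0.5 kcal/mol); the 1.0 kcal/mol comes from the spread of the gaps' moves and says nothing of the error of either level.

With 0.3 kcal/mol, the move of this pair's gap lies within the allowance of 1.0 kcal/mol; the pair's order holds: the methoxy member has the lower barrier at B3LYP-D3(BJ)/def2-SVP and at ωB97M-V/def2-TZVP.

How often such an estimate holds was counted on some computed cases of the class; for further cases it may hold less often.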